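Exam question: for the step `[CH:1]#[N+:9][S-:4].C1CC[C:8](=[O:6])C1>>C1CC[C:8]2(C1)[CH:1]=[N:9][S:4][O:6]2`, which bonds change between the labelled atoms, and where does its barrier stand in two kinds of calculation and among the steps of its class?

In `[CH:1]#[N+:9][S-:4]`, C1 bears one hydrogen and is triply bonded to N9, which carries the formal positive charge; S4, bonded to N9, carries the formal negative charge. In the ketone `[O:6]=[C:8]1CCCC1`, C8 is the carbonyl carbon, double-bonded to O6 and flanked by two methylene groups of a ring of five carbons. As drawn, from left to right, this step is a 1,3-dipolar cycloaddition of a nitrile sulfide to a carbonyl group. This way round is one of two ways in which these two partners could add; calculation alone does not settle which way such partners take in an experiment.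

The new C1-C8 bond joins the carbon end of the nitrile sulfide to the carbonyl carbon, and the new S4-O6 bond joins its sulfur end to the carbonyl oxygen. C1-N9 drops to a double bond, and C8-O6 drops to a single bond. The product `[CH:1]1=[N:9][S:4][O:6][C:8]12CCCC2` carries no formal charges and has a new ring of five atoms, holding nitrogen, sulfur and oxygen, which shares C8 with the ring of five carbons.

On geometries from B3LYP-D3(BJ)/def2-SVP throughout: electronic energies in the gas phase, with barriers from the separated molecules. +4.7 kcal/mol: by so much this step's barrier moves from B3LYP-D3(BJ)/def2-SVP, 18.8 kcal/mol, to ωB97M-V/def2-TZVP, 23.5 kcal/mol. That move has a median of +3.0 kcal/mol in its class (52 steps computed alike) and runs from +2.0 kcal/mol to +4.0 kcal/mol in eight of ten: this step lies over the upper end of that span. Take what B3LYP-D3(BJ)/def2-SVP gives for the barrier of a next step computed alike, add the class's median, and the result estimates the ωB97M-V/def2-TZVP barrier within an allowance of 1.0 kcal/mol: among the steps counted the allowance covered eight of ten or more. With nothing added this step's barriers at B3LYP-D3(BJ)/def2-SVP and at ωB97M-V/def2-TZVP lie 4.7 kcal/mol apart; after the median is added the sum, 21.8 kcal/mol, stands 1.7 kcal/mol away, outside the allowance. This step does not belong to the 52 steps counted.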